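What barrier does the step `C[CH:6]=[N+:4]=[N-:3].C[C:7]#[C:9]c1cccnc1>>C[C@H:6]1[N:4]=[N:3][C:7](C)=[C:9]1c1cccnc1` have, and how far does that number differ from one level of theory to another?

Start with the bonds. Two have to be made: C6-C9 and N3-C7. Nothing breaks outright in the drawing, yet C6-N4 drops to a single bond, and C9-C7, drawn triple in the alkyne, stands double in the product. C6 carries a methyl group and one hydrogen; C9 carries the pyridine ring, and C7 carries another methyl group. The terminal nitrogen N3 ends up on C7, and the diazo carbon C6 ends up on C9.

The step drawn here, read from left to right, is a 1,3-dipolar cycloaddition of a diazo compound to an alkyne.

At the saddle point, the reacting atoms C6, N4, N3, C7 and C9 form a ring of five atoms. That saddle point and the minima on both sides were optimised at B3LYP-D3(BJ)/def2-SVP, the geometry's own level. B3LYP/def2-SVP and ωB97X-D/def2-SVP are single points on those same geometries.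

Three things are open, then. What does going from the geometry's own level to each of the others do to the barrier? How high is the barrier at each level? And what reaction energy goes with each?

The setting, unless another is named: electronic energy, B3LYP-D3(BJ)/def2-SVP, the gas phase, with a barrier measured from the separated molecules.

Begin with the level that differs from the geometry's own by the dispersion term alone: at B3LYP-D3(BJ)/def2-SVP, in electronic energy, the D3(BJ) dispersion term lowers the barrier, counted from the separated molecules, by 8.3 kcal/mol. Then, for the other single-point level, set against B3LYP-D3(BJ)/def2-SVP, ωB97X-D/def2-SVP//B3LYP-D3(BJ)/def2-SVP raises the barrier, counted from the separated molecules, by 2.8 kcal/mol; both barriers are in electronic energy in the gas phase.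

Now the heights themselves, in the same order of levels. In the calculation, keeping the structures of the saddle point and of the minima on both sides as B3LYP-D3(BJ)/def2-SVP gave them, the barrier in electronic energy above the separated molecules in the gas phase is 12.4 kcal/mol at B3LYP-D3(BJ)/def2-SVP, 20.7 kcal/mol at B3LYP/def2-SVP and 15.2 kcal/mol at ωB97X-D/def2-SVP.

The last question concerns the energy between the two sides of the step, again level by level. For the geometry's own level, the calculation gives a reaction energy that comes to -54.7 kcal/mol in electronic energy between the separate, relaxed molecules of the two sides at B3LYP-D3(BJ)/def2-SVP in the gas phase. Next comes a reaction energy that comes to -46.0 kcal/mol in electronic energy between the separate, relaxed molecules of the two sides at B3LYP/def2-SVP//B3LYP-D3(BJ)/def2-SVP in the gas phase. The third level yields a reaction energy that comes to -60.8 kcal/mol in electronic energy between the separate, relaxed molecules of the two sides at ωB97X-D/def2-SVP//B3LYP-D3(BJ)/def2-SVP in the gas phase.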